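How high is the barrier for this radical step, and how far apart are the two bonding carbons at its transition state?

Let us begin with what the forecaster could see. It had the structures, the bonds that change, the level, the medium and what was being asked. It saw no number from the calculation, so you can follow its reasoning from the same drawing it had.

Here is the step as drawn: `C1CCCCc2c(C1)cc(C(=O)Nc1n[cH:4][c:2]([CH2:9])s1)c(n2CC1CCCCC1)=O.N#C[CH:6]=[CH2:1]>>C1c2c(n(c(=O)c(c2)C(Nc2n[cH:4][c:2](s2)[CH2:9][CH2:1][CH:6]C#N)=O)CC2CCCCC2)CCCCC1`.

What happens here is an addition of a carbon radical to an alkene that carries an acceptor group.

Read the drawing slowly. The substrate carries its unpaired electron on C9, a methylene carbon attached to C2 of the ring that holds sulfur and nitrogen. C4 is the ring carbon next to C2. The ring carbon between sulfur and nitrogen bears the amide group. In the acrylonitrile, C1 is the terminal methylene carbon and C6 carries the cyano group. C9-C1 forms, and C1-C6 becomes single. The product has its unpaired electron on C6.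

Now follow the forecaster. The forecaster reasoned that the spin on C9 would spread into the ring. The forecaster thought that the radical would give up much of that delocalisation at the transition state. It expected a barrier above that of a simple alkyl radical for that reason. The forecaster judged that polar help between the electron-poor alkene and the somewhat nucleophilic radical would be modest. The forecaster assumed that the acrylonitrile would stack on the ring system or lie near the amide hydrogen. Some of that contact would have to be given up at the attack geometry, and the forecaster reasoned that this would add to the barrier.

For the geometry, the forecaster expected an exothermic step and therefore an early to intermediate transition state. It thought the stabilised radical would place that transition state somewhat later than for a reactive alkyl radical. It reasoned that the distance between C9 and C1 would reflect that balance.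

Now for the calculation. Both energies and geometries are those of OrbMol v2, a neural network potential. The measure is gas-phase electronic energy, from the complex of the two partners.

Take your first question. The computation yields an 11.1 kcal/mol barrier. The blind guess of 11.0 kcal/mol for the barrier proved 0.1 kcal/mol too low. For the step as a whole there is a -14.9 kcal/mol reaction energy between the path's two minima. Only one starting arrangement and conformer of the partners was followed.

Your second question needs the bonds around the reacting carbons, so let us lay the pictures side by side. Next come a C1-C6 distance of 1.33 Å at the reactant end, a C2-C9 distance of 1.37 Å at the reactant end of the path and a C4-C2 distance of 1.41 Å at the path's reactant end. The other picture has C1-C6 measuring 1.49 Å in the path's last minimum, a C2-C9 distance of 1.50 Å at the end of the path and a C4-C2 distance of 1.35 Å at the end of the path. The new bond there shows C9-C1 of length 1.55 Å at the product end of the path. Now to the geometry you asked about: a C1-C6 distance of 1.37 Å in the transition structure, a C2-C9 distance of 1.41 Å in the transition state and a C4-C2 distance of 1.38 Å in the transition structure. For the new bond itself the figure is a C9-C1 distance of 2.16 Å at the transition state. The guess of 2.27 Å for C9-C1 ended up 0.11 Å too long. The potential aims to copy ωB97M-V in def2-TZVPD.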